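Look first at what hangs on the reacting atoms of `Br/[CH:9]=[CH:4]\[O:6][CH2:7][CH:5]=[CH2:8]`. C9 carries a bromine and is doubly bonded to C4. C4 is joined through O6 to the methylene C7, and C7 leads on to the vinyl pair C5 and C8. Which bonds must change to reach `Br[C@@H:9]([CH2:8][CH:5]=[CH2:7])[CH:4]=[O:6]`? C9-C8 forms and O6-C7 breaks. C4-O6 rises to a double bond, and so does C7-C5, while C9-C4 drops to a single bond, as does C5-C8. The reacting atoms close a ring of six at the transition state, in a chair.

What would you say about the height of the barrier with no computer at hand? The forecaster reasoned that the bromine on C9 would have to take a pseudoaxial place in the chair, and it reasoned that this should push the barrier up from that of the parent ether. It thought the polarizable halogen could steady developing charge at C9, so it expected only part of that cost to remain. For the reaction energy, the forecaster argued that trading the ether linkage for a carbonyl should release energy. It reasoned that the bromine would move from a vinylic carbon to a saturated one beside the carbonyl, and it expected this weaker attachment to trim the release.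

Now you need a convention: the level is ωB97M-V/def2-TZVP//B3LYP-D3(BJ)/def2-SVP in the gas phase and the energies are given in electronic energy, unless something else is named; a barrier is counted from the reactant at its lowest located minimum. For this saddle point the calculation finds a barrier of 32.3 kcal/mol in electronic energy above the reactant at its lowest located minimum at ωB97M-V/def2-TZVP//B3LYP-D3(BJ)/def2-SVP in the gas phase. On the height, the blind forecast of 29.0 kcal/mol for the barrier in electronic energy above the reactant at its lowest located minimum at ωB97M-V/def2-TZVP//B3LYP-D3(BJ)/def2-SVP in the gas phase came out 3.3 kcal/mol too low. The blind forecast of -15.0 kcal/mol for the reaction energy in electronic energy between the separate, relaxed molecules of the two sides at ωB97M-V/def2-TZVP//B3LYP-D3(BJ)/def2-SVP in the gas phase came out 5.0 kcal/mol too high.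

Is that one barrier the only number you can quote for this saddle point? Walk through the kinds of energy. Start with the vibrations at rest: going from electronic energy to electronic energy with zero-point energy at B3LYP-D3(BJ)/def2-SVP in the gas phase lowers the barrier, counted from the reactant at its lowest located minimum, by 1.2 kcal/mol. Thermal terms come next, and going from electronic energy to enthalpy at B3LYP-D3(BJ)/def2-SVP in the gas phase lowers the barrier, counted from the reactant at its lowest located minimum, by 1.8 kcal/mol. With the harmonic entropy included, you arrive at a barrier of 33.1 kcal/mol in free energy (harmonic, 1 atm) above the reactant at its lowest located minimum at ωB97M-V/def2-TZVP//B3LYP-D3(BJ)/def2-SVP in the gas phase.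

What is the treatment of low modes after Grimme? Each vibration's entropy is placed between that of a harmonic oscillator and that of a free rotor, closer to the rotor the softer the vibration is, while zero-point energy and enthalpy stay harmonic. Treated this way, the same saddle point has a barrier of 32.2 kcal/mol in free energy (low modes after Grimme, 1 atm) above the reactant at its lowest located minimum at ωB97M-V/def2-TZVP//B3LYP-D3(BJ)/def2-SVP in the gas phase. And the standard state? Changing it leaves you with a barrier of 32.2 kcal/mol in free energy (low modes after Grimme, 1 M) above the reactant at its lowest located minimum at ωB97M-V/def2-TZVP//B3LYP-D3(BJ)/def2-SVP in the gas phase.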